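`O=[N+]([O-])[c:6]1[c:1]([O:9][CH2:7][CH:2]=[CH2:8])cc[cH:4][cH:10]1`

The starting material is an allyl aryl ether with a nitro group on the neighbouring ring position. C1 of the benzene ring carries the ether oxygen O9, and C6, directly bonded to C1, carries the nitro group through its nitrogen. The other ring neighbour of C6 is C10, a carbon bearing a hydrogen, and C10 is bonded to C4, which also bears a hydrogen. O9 is bonded to the methylene carbon C7, C7 is bonded to C2, and C2 is joined to the terminal methylene carbon C8 by a double bond. The reaction as drawn is `O=[N+]([O-])[c:6]1[c:1]([O:9][CH2:7][CH:2]=[CH2:8])cc[cH:4][cH:10]1>>O=[N+]([O-])[C@:6]1([CH2:8][CH:2]=[CH2:7])[C:1](=[O:9])C=C[CH:4]=[CH:10]1`.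

The two sides hold the same atoms, so this is a rearrangement of one molecule with no partner. In the product C6 is a quaternary carbon: it holds the nitro group, its ring neighbours C1 and C10, and the allyl chain, now attached through C8. The chain has thus been turned end for end. The carbon that was the terminal alkene carbon is bonded to the ring, and C7, which held the oxygen, is the terminal methylene carbon of the product. C6 carries four different groups in the product and is drawn with a defined configuration.

One bond forms, C6-C8, and one breaks, O9-C7. The other changes are changes of order. C1-O9 rises to a double bond, so O9 ends as a ketone oxygen on C1. C7-C2 rises to a double bond, and C2-C8 drops to a single bond. In the ring, C6-C1 and C10-C6 each drop to a single bond, and C4-C10 rises to a double bond. The two unlabelled ring carbons end up joined by a double bond as well, so the six-membered ring of the product is a cyclohexadienone. At the saddle point C6, C1, O9, C7, C2 and C8 form a ring of six atoms in a boat shape, and C10-C6 and C4-C10 lie outside that ring.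

No structure was relaxed in a solvent: each number there rests on single points at the gas-phase geometries and is set against the gas phase; energies are electronic, at B3LYP-D3(BJ)/def2-SVP, the barrier counted from the minimum at the reactant end of the path; 0.5 kcal/mol or less counts as about the same. The calculation gives this rearrangement a barrier of 36.1 kcal/mol in the gas phase. Acetonitrile lowers the barrier by 3.0 kcal/mol in the conductor-like model and lowers it by 2.3 kcal/mol in SMD. Toluene lowers the barrier by 1.6 kcal/mol in the conductor-like model and lowers it by 0.7 kcal/mol in SMD. In the conductor-like model the barrier comes out 1.4 kcal/mol lower in acetonitrile than in toluene. The charges are IAO charges. The labelled atoms are, as drawn, the ring carbons C6, C1, C4 and C10, the oxygen O9 and the allyl carbons C7, C2 and C8, and the bonds that change at them are C6-C8, O9-C7, C1-O9, C7-C2, C6-C1, C2-C8, C10-C6 and C4-C10. The labelled atoms bear 0.20 e more charge, whatever its sign, at the transition state than at the reactant end of the path. Take the 2,962 steps computed alike whose labelled atoms bear over 0.10 e more charge, signs aside, at the transition state: in every 100 of them acetonitrile in the conductor-like model lowers the barrier in 71, leaves it about the same in 20 and raises it in 9; this step is among the 71 with the lower barrier; in SMD acetonitrile lowers this step's barrier.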